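Read as drawn, the reactant `C/[N:9]=[CH:2]/[CH:8]=[CH:4]\[O:6][C:3](=O)c1ccc(Br)cc1` combines an imine and an enol ester in one open chain. N9 carries a methyl group and is drawn double to C2. C2, C8 and C4 each carry one hydrogen and no other substituent, with C2-C8 drawn single and C8-C4 drawn double. C4 is bonded to O6, and O6 is bonded to C3, the acyl carbon. C3 bears a carbonyl oxygen and a benzene ring with bromine in the para position. N9, C2, C8, C4 and O6 make up a chain of five atoms, with N9 and O6 at its two ends. The product `C[N:9](/[CH:2]=[CH:8]\[CH:4]=[O:6])[C:3](=O)c1ccc(Br)cc1` is an amide at one end and an aldehyde at the other. N9 carries the methyl group, C2 and C3, C2-C8 is drawn double, C8-C4 is drawn single, and C4, with its hydrogen, is drawn double to O6.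

The step drawn here, read from left to right, is a 1,5-shift of an acyl group from oxygen to nitrogen.

Comparing the two drawings, one bond forms and one breaks: N9-C3 forms and O6-C3 breaks. C3 is the atom common to both bonds. It has three neighbours on either side of the arrow, and its oxygen neighbour O6 gives way to the nitrogen N9, while the carbonyl oxygen and the bromophenyl ring stay on it. N9 goes from two neighbours to three, and O6 goes from two neighbours to one. Along the chain the drawn bonds change as well. N9-C2 drops to a single bond. C2-C8 rises to a double bond. C8-C4 drops to a single bond. C4-O6 rises to a double bond. Neither drawing carries a formal charge. The drawings establish which atoms change partners, and they are silent on how far any bond has gone at a given point between the two ends. What they do fix is the state of the reacting atoms at each end: in the product the methyl group sits on N9, the bromophenyl ring sits on C3, and O6 is the aldehyde oxygen on C4.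

At B3LYP-D3(BJ)/def2-SVP in the gas phase: electronic energies, counted from the minimum at the reactant end of the path; a bond's progress is the share made of its change in Wiberg bond order between the path's two ends. This step's barrier is 8.2 kcal/mol and its reaction energy -5.4 kcal/mol. At the saddle point N9-C3 measures 1.83 Å (bond order 0.47) and O6-C3 measures 1.54 Å (bond order 0.70). On the mean the two forming and breaking bonds have come 37% of their way at the saddle point; the 35 steps of its class computed alike show a median of 37%, eight of ten between 31% and 41%: this step lies inside that span. Cut in two at their median reaction energy, -6.4 kcal/mol, these steps part so: the more downhill half has its saddle points at a median of 35%, the other half at 37%: in this class the bonds have come less far at the saddle points of the more downhill steps; this step is of the less downhill half. Beside two other classes computed alike, from the most downhill on, each with its median reaction energy and the median of how far the bonds have come at its saddle points: a 1,3-dipolar cycloaddition of a nitrile sulfide to an alkene, 789 steps: -35.1 kcal/mol, 27%; a transfer of two hydrogens from formic acid to an imine, drawn as one step, 109 steps: -19.2 kcal/mol, 49%; this step's class, 35 steps: -6.4 kcal/mol, 37%. Within 6 points of the median of this step's class: there lie eight of ten or more of its steps, and so much a next step of the class has to allow for; less far the more downhill that next step is. At the more reliable ωB97M-V/def2-TZVP the median reaction energy for the 1,3-dipolar cycloaddition of a nitrile sulfide to an alkene would be about -45 kcal/mol in place of -35.1 kcal/mol.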